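`CCC[C:8](=[O:6])[C:5]1=[C:4]([CH3:7])CCC1>>CCC/[C:8]([OH:6])=[C:5]1\CCC[C:4]1=[CH2:7]`

`Fc1cccc([C:8]([C:5]2=[C:4]([CH3:7])CCC2)=[O:6])c1>>Fc1cccc(/[C:8](=[C:5]2\CCC[C:4]2=[CH2:7])[OH:6])c1`

Each of the two reactions drawn here, read from left to right, is a [1,5] sigmatropic shift of hydrogen from a methyl group, cis to the carbonyl group, to the oxygen of an enone or enal, giving a dienol.

What stays the same in the propyl member and the 3-fluorophenyl member is the core: a five-membered carbocycle with one ring double bond, one alkene carbon bearing a methyl group and the other bearing a ketone carbonyl. In labels, C4 carries the methyl carbon C7, C5 carries the carbonyl carbon C8, and O6 is the carbonyl oxygen. H7 is one of the methyl hydrogens on C7. In both reactions the H7-C7 bond breaks and the H7-O6 bond forms, in the same step. As drawn, C7-C4 rises to a double bond and C5-C8 rises to a double bond, while C4-C5 drops to a single bond and C8-O6 drops to a single bond.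

The one group that is changed stands on C8. In the propyl member C8 carries a straight chain of three carbons; in the 3-fluorophenyl member it carries a benzene ring with fluorine meta to C8. This group sits directly on an atom whose bonds to O6 and C5 change, and its own bond to C8 is drawn single on both sides. Each product is a dienol: the hydroxyl group stands on C8, C7 is a methylene end, and both carbon-carbon double bonds lie outside the ring, on neighbouring ring carbons.

Which barrier is the lower is said only for gaps over 1.0 kcal/mol; the barriers are given in electronic energy, in the gas phase; the zero of both barriers is the reactant at its lowest located minimum; one set of geometries, from B3LYP-D3(BJ)/def2-SVP, serves both levels.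

At B3LYP/def2-SVP, the propyl member has a barrier of 30.9 kcal/mol and the 3-fluorophenyl member one of 27.8 kcal/mol; between the two lies a gap of 3.1 kcal/mol, the 3-fluorophenyl member being the lower.

The propyl member's barrier stands at 30.5 kcal/mol and the 3-fluorophenyl member's at 28.1 kcal/mol at B3LYP-D3(BJ)/def2-SVP, a gap of 2.4 kcal/mol with the 3-fluorophenyl member as the lower.

Set against B3LYP/def2-SVP, B3LYP-D3(BJ)/def2-SVP moves the propyl member's barrier by -0.4 kcal/mol and the 3-fluorophenyl member's by +0.3 kcal/mol; taken as the 3-fluorophenyl member's barrier less the propyl member's, the gap is -3.1 kcal/mol at B3LYP/def2-SVP and -2.4 kcal/mol at B3LYP-D3(BJ)/def2-SVP, a move of 0.7 kcal/mol.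

Across 148 counted pairs of 120 reactions in this class, a gap moves by 0.1 kcal/mol in the median where a barrier moves by 0.3 kcal/mol (sizes alone), and by 0.5 kcal/mol or less in eight pairs of ten; the order that is called at B3LYP/def2-SVP, in 57 pairs, stands at B3LYP-D3(BJ)/def2-SVP in 47, is turned round in none and is too close to call in 10; this pair is among those counted.

Should a further pair of this class come up, carry the gap over from B3LYP/def2-SVP to B3LYP-D3(BJ)/def2-SVP unchanged and allow 0.5 kcal/mol, which covers eight cases of ten; the barriers themselves move at least twice as far: 0.3 kcal/mol in the median against 0.1 kcal/mol; these numbers are on the change of level alone, not on how true either level is.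

This pair's gap moves by 0.7 kcal/mol, beyond the allowance of 0.5 kcal/mol; the pair's order holds: the 3-fluorophenyl member has the lower barrier at B3LYP/def2-SVP and at B3LYP-D3(BJ)/def2-SVP.

How often such an estimate holds was counted on some computed cases of the class; for further cases it may hold less often.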